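`C[Si:5](C)(C)[N:3](c1cccc(Cl)c1)[CH:7]=[O:1]`

Three groups sit on N3 in the reactant `C[Si:5](C)(C)[N:3](c1cccc(Cl)c1)[CH:7]=[O:1]`: a trimethylsilyl group bound through Si5, a phenyl ring with a chlorine meta to the nitrogen, and a formyl group bound through C7. The product is `C[Si:5](C)(C)[O:1]/[CH:7]=[N:3]/c1cccc(Cl)c1`. As drawn, from left to right, this step is a 1,3-shift of a silyl group from nitrogen to oxygen.

The reactant is a formamide whose nitrogen bears silicon and the aryl ring, with no hydrogen on N3. C7 carries one hydrogen and stands between N3 and O1. O1 has one neighbour in the reactant, C7, joined to it by a double bond. The new bond on the product side is Si5-O1, and the bond that is gone is Si5-N3. Si5 passes from N3 to O1. N3-C7, drawn as a single bond in the reactant, rises to a double bond. C7-O1 drops to a single bond. The product is a silyl imidate, in which O1 has two neighbours, Si5 and C7. N3 there also has two neighbours, C7 and the ring carbon of the aryl group. Neither side carries a formal charge.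

Both levels are run on one set of geometries, from B3LYP-D3(BJ)/def2-SVP; the energies are electronic, in the gas phase; each reaction energy is taken between the reactant and the product, each at its lowest located minimum. For this step the calculation gives a reaction energy of -0.9 kcal/mol at M06-2X/def2-TZVP and of 0.3 kcal/mol at ωB97M-V/def2-TZVP: a shift of +1.2 kcal/mol; so the reaction energy changes sign with the level. For this class (198 counted steps), the median shift is +0.9 kcal/mol, with eight of ten between +0.5 kcal/mol and +1.4 kcal/mol; this step is among those counted and lies inside that span. For a further step of this class, add 0.9 kcal/mol to its reaction energy at M06-2X/def2-TZVP to estimate the one at ωB97M-V/def2-TZVP, give or take 0.5 kcal/mol, as far as that span reaches from the median; it is the shift's spread that the margin measures: how near either level comes to the true value is another matter. For this step the rule yields -0.9 kcal/mol plus 0.9 kcal/mol, that is 0.0 kcal/mol, against 0.3 kcal/mol at ωB97M-V/def2-TZVP, a gap of 0.3 kcal/mol, inside the margin.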